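Which pair of opposite bonds lets go when this four-membered ring falls apart? We draw the starting molecule as `O=[C:6]1[CH2:2][C@H:7](c2ccc(C(F)(F)F)cc2)[O:4]1`. Going round the ring we meet C6, the carbonyl carbon, then C2, the methylene carbon, then C7, which carries the aryl ring with its trifluoromethyl group, then O4, bonded back to C6. The ring bonds fall into two opposite pairs, and each pair gives one path.

Cut one pair: C2-C6 breaks and C7-O4 breaks. Then O4-C6 rises to a double bond and C2-C7 rises to a double bond. That is the loss of carbon dioxide, `O=[C:6]1[CH2:2][C@H:7](c2ccc(C(F)(F)F)cc2)[O:4]1>>O=[C:6]=[O:4].FC(F)(F)c1ccc([CH:7]=[CH2:2])cc1`. Cut the other pair: C2-C7 breaks and O4-C6 breaks. Then C2-C6 rises to a double bond and C7-O4 rises to a double bond. That is the loss of a ketene, `O=[C:6]1[CH2:2][C@H:7](c2ccc(C(F)(F)F)cc2)[O:4]1>>O=[C:6]=[CH2:2].FC(F)(F)c1ccc([CH:7]=[O:4])cc1`, and the aldehyde stays behind.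

So we have one ring and two fragmentations, and every ring bond that survives one path is cut in the other. Three things are open to us. How far have the breaking bonds come at each saddle point? How high is each barrier? Which atoms carry their charge differently at the two saddle points?

We need two conventions on the board before any answer. By bond order is meant the Wiberg bond order in the IAO basis, by charge the IAO charge, at B3LYP-D3(BJ)/def2-SVP. Barriers are counted from the reactant at its lowest located minimum; unless something else is named they are given in electronic energy, in the gas phase, at ωB97M-V/def2-TZVP//B3LYP-D3(BJ)/def2-SVP.

We walk the carbon dioxide path to its saddle point. There on average the two breaking bonds stand at 58% of their change in bond order at the transition state of the loss of carbon dioxide path. Between its two breaking bonds, at the transition state of the loss of carbon dioxide path, C7-O4 is further along than C2-C6.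

Next we walk the ketene path. Here too we ask about the breaking bonds: on average the two breaking bonds stand at 55% of their change in bond order at the transition state of the loss of a ketene path. Looking at that pair, at the transition state of the loss of a ketene path, O4-C6 is less advanced than C2-C7.

Where do the two saddle points stand on their paths? The transition state is central in both paths. How evenly do the bonds of each path change? The synchronicity at the transition state of the loss of a ketene path, 0.77, is larger than that at the transition state of the loss of carbon dioxide path, 0.60.

Now the climb on each path. In the calculation, from the loss of carbon dioxide path to the loss of a ketene path the barrier in electronic energy above the reactant at its lowest located minimum at ωB97M-V/def2-TZVP//B3LYP-D3(BJ)/def2-SVP in the gas phase goes up by 13.5 kcal/mol, from 40.7 kcal/mol to 54.2 kcal/mol. Setting the paths side by side, the loss of carbon dioxide path is favoured over the loss of a ketene path, of the paths computed. A second pair of barriers stands beside these: the barrier in electronic energy above the reactant at its lowest located minimum at B3LYP-D3(BJ)/def2-SVP in the gas phase on the loss of carbon dioxide path, 33.7 kcal/mol, is lower than that on the loss of a ketene path, 46.9 kcal/mol. What of the two sides of each equation? The reaction energy in electronic energy between the separate, relaxed molecules of the two sides at ωB97M-V/def2-TZVP//B3LYP-D3(BJ)/def2-SVP in the gas phase on the loss of carbon dioxide path, -10.1 kcal/mol, is lower than that on the loss of a ketene path, 28.6 kcal/mol.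

Now we go round the ring at the two saddle points, atom by atom. We begin at the methylene carbon, where the charge on C2 at the transition state of the loss of a ketene path, -0.46 e, is more negative than that at the transition state of the loss of carbon dioxide path, -0.37 e. Moving on to the carbon with the aryl ring, the charge on C7 at the transition state of the loss of a ketene path, 0.19 e, is more positive than that at the transition state of the loss of carbon dioxide path, 0.08 e. At the ring oxygen, the charge on O4 at the transition state of the loss of a ketene path, -0.34 e, is more positive than that at the transition state of the loss of carbon dioxide path, -0.52 e. At the carbonyl carbon, the charge on C6 at the transition state of the loss of a ketene path, 0.45 e, is more negative than that at the transition state of the loss of carbon dioxide path, 0.57 e.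

Does the charge on C6 at the transition state go along with the barrier here?

In this pair the lower barrier in electronic energy above the reactant at its lowest located minimum at ωB97M-V/def2-TZVP//B3LYP-D3(BJ)/def2-SVP in the gas phase goes with the more positive charge on C6 at the transition state.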